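`C[C:7]1(C)[C:8](=[O:5])NO[CH2:6]1`

On C7 sit two methyl groups, on C8 a doubly bonded oxygen, O5, and a nitrogen, and on C6 two hydrogens and a ring oxygen: `C[C:7]1(C)[C:8](=[O:5])NO[CH2:6]1>>C[C:7]1(C)[O:5][C:8]12NO[CH2:6]2`.

Sorted by what happens to the bonds, this step stands with steps that start from one molecule, from two public data sets, recomputed alike, in which likewise a carbon-carbon bond forms, a carbon-oxygen bond forms, a carbon-carbon bond breaks and a carbon-oxygen double bond becomes a single bond. The sorting looks at the changing bonds and at which of them share an atom, at nothing beyond in the molecule; the members hold up to 10 non-hydrogen atoms.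

What is the starting molecule? A five-membered ring runs from C7 to C8, on to the nitrogen, the ring oxygen and C6, and back to C7, with the nitrogen and the ring oxygen bonded to each other. C8 is the carbonyl carbon of a cyclic amide, and the nitrogen carries one hydrogen. C7 carries no hydrogen.

Which bonds change? C7-C6 breaks, and the five-membered ring opens there. C6-C8 forms, joining the methylene carbon to the carbonyl carbon. C7-O5 forms, and C8-O5 drops to a single bond.

What is new in the product? It has a three-membered ring of C7, O5 and C8, and a four-membered ring of C8, the nitrogen, the ring oxygen and C6, with C8 as the spiro centre of the two rings. C8 now bears O5, C7, C6 and the nitrogen. C7 bears O5 in place of C6, and C6 bears C8 in place of C7.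

On geometries from B3LYP-D3(BJ)/def2-SVP throughout: electronic energies in the gas phase, with barriers from the minimum at the reactant end of the path.

The barrier of this step: 97.1 kcal/mol at B3LYP-D3(BJ)/def2-SVP; 96.8 kcal/mol at ωB97M-V/def2-TZVP; the move, -0.3 kcal/mol. Of its class 119 steps are computed alike: for them that move has a median of -0.3 kcal/mol, and eight of ten lie between -3.0 kcal/mol and +3.2 kcal/mol: this step lies inside that span. A small median move, -0.3 kcal/mol: the allowance is what to mind; for a next step computed alike expect the barrier at ωB97M-V/def2-TZVP within 3.5 kcal/mol of its barrier at B3LYP-D3(BJ)/def2-SVP plus the class's median: it held in eight of ten or more of these steps. Left as it stands, this step's 97.1 kcal/mol at B3LYP-D3(BJ)/def2-SVP lies 0.3 kcal/mol from its barrier at ωB97M-V/def2-TZVP; the class's median added gives a sum of 96.8 kcal/mol, 0.0 kcal/mol away: within the allowance. This step is itself among the 119 steps counted.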